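How high is the barrier for `COC(=O)C[C:4]1([O:9][C:7](SC)=[S:3])CC[CH2:8]1>>COC(=O)C[C:4]1=[CH:8]CC1.CS[C:7](=[O:9])[SH:3]`, and what does its transition state look like?

Here is the first thought of a forecaster who saw only these structures: S3 would act as an internal base and take up H8 within one cyclic arrangement of H8, C8, C4, O9, C7 and S3, and no charged intermediates would be needed.

As drawn, from left to right, this step is a Chugaev elimination.

Now read the drawing with me. C4 belongs to a four-membered ring. It bears O9 and a side arm, in which one methylene group links the ring to the ester group. C8 is the ring neighbour of C4 and carries H8. O9 links C4 to C7, and C7 carries the thione sulfur S3 and a sulfur with a methyl group on it. Across the arrow, H8-S3 forms, while H8-C8 and C4-O9 break. C8-C4 rises to a double bond inside the four-membered ring, O9-C7 rises to a double bond, and C7-S3 drops to a single bond. Two molecules leave the step: the ring with its new double bond, and the small fragment that holds C7.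

From here the forecaster reasoned about energy. The forecaster reasoned that a tertiary C4 would stabilise the positive character developing there as C4-O9 stretched. It expected this to lower the barrier and to let the bond cleavage run ahead of the hydrogen transfer. A new double bond inside the four-membered ring should cost energy, and the forecaster thought that the ring would distort the cyclic arrangement away from its preferred shape. The ester group on the side arm was expected to change little. From this balance the forecaster expected a barrier somewhat above that of a simple tertiary case. The forecaster expected C4-O9 to be clearly elongated at the transition state, because the tertiary centre should let that cleavage lead. It expected H8 to be only part of the way over to S3, with H8-C8 stretched to match. The forecaster concluded that the transition state would be balanced between the two ends, neither early nor late.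

Now to the calculation, one bond at a time. The optimised reactant has H8-C8 measuring 1.09 Å at the reactant end of the path, and the saddle point of the path has H8-C8 measuring 1.20 Å at the transition state. The forecast of 1.33 Å for H8-C8 was 0.13 Å too long.

The next bond to ask about is C4-O9. The computed path begins with C4-O9 measuring 1.45 Å at the reactant end of the path and then comes C4-O9 measuring 2.20 Å at the transition state. The forecast of 2.05 Å for C4-O9 was 0.15 Å too short, which counts as a hit.

On the sulfur side, the structure has H8-S3 measuring 1.89 Å, and the path ends with H8-S3 measuring 1.35 Å at the product end of the path. The saddle point also has an angle H8-C8-C4-O9 of 5° at the transition state.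

Now for the height of the climb. Energies are given in free energy (low modes after Grimme, 1 M) at ωB97M-V/def2-TZVP//B3LYP-D3(BJ)/def2-SVP in the gas phase and a barrier is counted from the minimum at the reactant end of the path, unless something else is named. The step as a whole comes with a 2.9 kcal/mol reaction energy in free energy (low modes after Grimme, 1 M) between the minima at the two ends of the path at ωB97M-V/def2-TZVP//B3LYP-D3(BJ)/def2-SVP in the gas phase. The climb itself comes out as a barrier of 30.8 kcal/mol in free energy (low modes after Grimme, 1 M) above the minimum at the reactant end of the path at ωB97M-V/def2-TZVP//B3LYP-D3(BJ)/def2-SVP in the gas phase. The blind forecast of 36.0 kcal/mol for the barrier in free energy (low modes after Grimme, 1 M) above the minimum at the reactant end of the path at ωB97M-V/def2-TZVP//B3LYP-D3(BJ)/def2-SVP in the gas phase was 5.2 kcal/mol too high.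

For the look of the transition state, we need bond orders. Bond orders are Wiberg bond orders in the IAO basis and charges are IAO charges, at B3LYP-D3(BJ)/def2-SVP. The bonds to hydrogen show an H8-C8 bond order of 0.64 at the transition state and an H8-S3 bond order of 0.26, and the bond to O9 on the ring side shows a C4-O9 bond order of 0.21. Elsewhere in the cyclic array the structure has a C8-C4 bond order of 1.25, an O9-C7 bond order of 1.53 and a C7-S3 bond order of 1.30. O9 carries -0.31 e on O9 at the reactant end of the path, and then -0.47 e on O9 at the transition state.

How far has each bond come? C4-O9 stands at 76% of its change in bond order, while H8-C8 stands at 32% of its change in bond order. H8-S3 stands at 27% of its change in bond order, and on average the three forming and breaking bonds stand at 45% of their change in bond order. Along the path H8-C8 lags behind C4-O9, and along the path H8-C8 and H8-S3 change together. The path has a single stage, with a synchronicity of 0.65 at the transition state. The blind forecast that the transition state would be central holds: this is a central transition state.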